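`c1cc([C@H:1]2[CH:7]=[CH:4][CH2:5][N:8]=[N:3]2)co1>>c1cc(/[CH:1]=[CH:7]/[CH:4]=[CH2:5])co1.[N:3]#[N:8]`

`C1CC1[C@@H:1]1[CH:7]=[CH:4][CH2:5][N:8]=[N:3]1>>C1CC1/[CH:1]=[CH:7]/[CH:4]=[CH2:5].[N:3]#[N:8]`

Read from left to right, both reactions drawn here are of one class: each is a retro-Diels-Alder loss of dinitrogen from a 3,6-dihydropyridazine to a diene.

Common to both reactions is the ring that opens. Each reactant is a six-membered ring of four carbon atoms and two nitrogen atoms. Going round it, C1 is bonded to N3 and to C7, C7 is doubly bonded to C4, C4 is bonded to the methylene carbon C5, C5 is bonded to N8, and N8 is doubly bonded to N3, which closes the ring. In the 3-furyl member and the cyclopropyl member alike, C1-N3 and C5-N8 break, and the drawing has no bond that forms between atoms not already joined. C1-C7 rises to a double bond, C4-C5 rises to a double bond, N3-N8 rises to a triple bond, and C7-C4 drops to a single bond. The one group that differs stands on C1: the 3-furyl member carries a furan ring joined through its third position, and the cyclopropyl member carries a three-membered carbon ring. The group therefore sits directly on an atom that loses a bond, while C5 bears hydrogen atoms alone. The atoms of the group keep all their bonds as drawn. Each reaction gives dinitrogen, from N3 and N8, and an open-chain diene running C1, C7, C4, C5, with the group at the C1 end and a methylene at the C5 end.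

A gap is called only where it is larger than 1.0 kcal/mol; the barriers are told in electronic energy, all of them at B3LYP-D3(BJ)/def2-SVP; both members' barriers are counted from the reactant at its lowest located minimum; one set of geometries, from the gas phase, serves both media.

The barriers in the gas phase are 5.8 kcal/mol for the 3-furyl member and 7.7 kcal/mol for the cyclopropyl member; the 3-furyl member's is the lower by 1.9 kcal/mol.

In a conductor-like polarizable continuum model of acetonitrile one finds a barrier of 6.6 kcal/mol for the 3-furyl member and of 9.4 kcal/mol for the cyclopropyl member: the 3-furyl member has the lower one, by 2.8 kcal/mol.

Set against the gas phase, the conductor-like model of acetonitrile moves the 3-furyl member's barrier by +0.8 kcal/mol and the cyclopropyl member's by +1.7 kcal/mol; taken as the cyclopropyl member's barrier less the 3-furyl member's, the gap is +1.9 kcal/mol in the gas phase and +2.8 kcal/mol in the conductor-like model of acetonitrile, a move of 0.9 kcal/mol.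

Across 315 counted pairs of 253 reactions in this class, a gap moves by 0.4 kcal/mol in the median where a barrier moves by 1.9 kcal/mol (sizes alone), and by 0.8 kcal/mol or less in eight pairs of ten; the order that is called in the gas phase, in 144 pairs, stands in the conductor-like model of acetonitrile in 124, is turned round in 1 and is too close to call in 19; this pair is one of those counted.

As for a further pair of this class, the gap in the gas phase stands for the gap in the conductor-like model of acetonitrile, give or take 0.8 kcal/mol in eight cases of ten; against a gap's 0.4 kcal/mol, a barrier's own median move is 1.9 kcal/mol: twice as much or more; how true the continuum model is lies outside these numbers.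

Here the gap moves by 0.9 kcal/mol and so lies beyond the 0.8 kcal/mol that eight of ten keep; the order of the two holds, with the 3-furyl member the lower in the gas phase as in the conductor-like model of acetonitrile.

How often such an estimate holds was counted on some computed cases of the class; for further cases it may hold less often.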